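Two bonds have to form and two have to break in `CC[S@@:1](=O)C(F)F.Clc1ccc([C:8](=[O:7])[O:4][OH:3])cc1>>CC[S@@:1](=O)(C(F)F)=[O:3].Clc1ccc([C:8]([OH:7])=[O:4])cc1`: S1-O3 and H3-O7 form, O3-H3 and O3-O4 break. The step drawn here, read from left to right, is an oxidation of a sulfoxide to a sulfone by a peracid. On the left stand the sulfoxide `CC[S@@:1](=O)C(F)F` and the peracid `[O:7]=[C:8]([O:4][OH:3])c1ccc(Cl)cc1`. S1 carries an ethyl group, a difluoromethyl group and one oxygen atom. In the peracid the chain runs from C8 through O4 to O3, and O3 bears H3; C8 also carries O7 and a benzene ring with a chlorine atom para to C8. O3 is the atom that ends up on S1, where it stands as the second oxygen of the sulfone `CC[S:1](=O)(=[O:3])C(F)F`. H3 leaves O3 and ends up on O7. In the drawn acid `[O:4]=[C:8]([OH:7])c1ccc(Cl)cc1`, C8-O7 drops to a single bond and O4-C8 rises to a double bond.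

The saddle point of this step and the minima on both sides were optimised at B3LYP-D3(BJ)/def2-SVP, and every other level is a single point on those geometries. How high is the barrier at each level, and how far do the levels differ for this one saddle point? The level is B3LYP-D3(BJ)/def2-SVP in the gas phase and the energies are given in electronic energy, unless something else is named; a barrier is counted from the separated molecules. Two further levels come in turn: B3LYP/6-31G(d), then B3LYP-D3(BJ)/def2-TZVP. For the first of them, going from B3LYP-D3(BJ)/def2-SVP to B3LYP/6-31G(d)//B3LYP-D3(BJ)/def2-SVP, in electronic energy in the gas phase, raises the barrier, counted from the separated molecules, by 3.2 kcal/mol. For the second, going from B3LYP-D3(BJ)/def2-SVP to B3LYP-D3(BJ)/def2-TZVP//B3LYP-D3(BJ)/def2-SVP, in electronic energy in the gas phase, raises the barrier, counted from the separated molecules, by 1.9 kcal/mol. The barriers themselves come next, beginning with the geometry's own level. With the saddle point and the minima on both sides kept as optimised at B3LYP-D3(BJ)/def2-SVP, the barrier in electronic energy above the separated molecules in the gas phase comes to 7.1 kcal/mol at B3LYP-D3(BJ)/def2-SVP, 10.3 kcal/mol at B3LYP/6-31G(d) and 9.0 kcal/mol at B3LYP-D3(BJ)/def2-TZVP.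

A separate question concerns the two ends of the step: how far does the pair of products lie from the pair of reactants at each of the three levels? The calculation finds a reaction energy in electronic energy between the separate, relaxed molecules of the two sides at B3LYP-D3(BJ)/def2-SVP in the gas phase that comes to -53.1 kcal/mol. Next stands a reaction energy in electronic energy between the separate, relaxed molecules of the two sides at B3LYP/6-31G(d)//B3LYP-D3(BJ)/def2-SVP in the gas phase that comes to -54.2 kcal/mol. The last of the three is a reaction energy in electronic energy between the separate, relaxed molecules of the two sides at B3LYP-D3(BJ)/def2-TZVP//B3LYP-D3(BJ)/def2-SVP in the gas phase that comes to -67.4 kcal/mol.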